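Which groups sit at the reacting atoms? In `[CH2:1]=[N+:2]=[N-:8]` the carbon C1 bears two hydrogens, N2 carries a positive formal charge and N8 carries a negative one with no group on it. In `CC[N:3]=[C:4]=[S:9]` an ethyl group sits on N3, next to C4, and S9 ends the chain on the other side of C4. The step is drawn as `[CH2:1]=[N+:2]=[N-:8].CC[N:3]=[C:4]=[S:9]>>CC/[N:3]=[C:4]1\[N:8]=[N:2][CH2:1][S:9]1`.

Which bonds must change? C1-S9 forms and N8-C4 forms. C1-N2 drops to a single bond. S9-C4 drops to a single bond as well. The product holds a five-membered ring, and the nitrogen with the ethyl group lies outside it. The step drawn here, read from left to right, is a 1,3-dipolar cycloaddition of a diazo compound to an isothiocyanate. This way round at the carbon-sulfur double bond is computed here as a rival to the others; whether partners of these two kinds take it in an experiment is not said here.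

How high should the barrier be? From the structures one would expect the carbon-sulfur pi bond of the isothiocyanate to be weak and easily polarized. The forecaster reasoned that C4 could bend cheaply as the ring formed. The ethyl group was thought to have no strong influence. The forecaster judged the diazo partner small and reactive. These points should put the barrier clearly under that of addition to a simple alkene.

How far down should the step go? The forecaster reasoned that two pi bonds were traded for two new sigma bonds. It expected the loss of the weak carbon-sulfur pi bond to release a good deal of energy. It also expected less release than from addition to a plain alkene, because the nitrogen-nitrogen double bond in the ring would be comparatively weak.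

What does the calculation say of the climb? Barriers are counted from the separated molecules; unless something else is named they are given in electronic energy, in the gas phase, at ωB97M-V/def2-TZVP//B3LYP-D3(BJ)/def2-SVP. The calculation finds a barrier in electronic energy above the separated molecules at ωB97M-V/def2-TZVP//B3LYP-D3(BJ)/def2-SVP in the gas phase that comes to 24.5 kcal/mol. The blind forecast of 14.0 kcal/mol for the barrier in electronic energy above the separated molecules at ωB97M-V/def2-TZVP//B3LYP-D3(BJ)/def2-SVP in the gas phase lies 10.5 kcal/mol under the calculated value.

What becomes of that barrier in other kinds of energy? Zero-point energy is the vibrational energy that a molecule keeps even at absolute zero. Counting it leaves a barrier in electronic energy with zero-point energy above the separated molecules at ωB97M-V/def2-TZVP//B3LYP-D3(BJ)/def2-SVP in the gas phase that comes to 26.2 kcal/mol. Enthalpy comes next, with a barrier in enthalpy above the separated molecules at ωB97M-V/def2-TZVP//B3LYP-D3(BJ)/def2-SVP in the gas phase that comes to 25.2 kcal/mol. Free energy brings a barrier in free energy (harmonic, 1 atm) above the separated molecules at ωB97M-V/def2-TZVP//B3LYP-D3(BJ)/def2-SVP in the gas phase that comes to 38.5 kcal/mol. A different treatment of the low modes gives a barrier in free energy (low modes after Grimme, 1 atm) above the separated molecules at ωB97M-V/def2-TZVP//B3LYP-D3(BJ)/def2-SVP in the gas phase that comes to 38.3 kcal/mol. A change of standard state instead brings a barrier in free energy (harmonic, 1 M) above the separated molecules at ωB97M-V/def2-TZVP//B3LYP-D3(BJ)/def2-SVP in the gas phase that comes to 36.6 kcal/mol. With both changes comes a barrier in free energy (low modes after Grimme, 1 M) above the separated molecules at ωB97M-V/def2-TZVP//B3LYP-D3(BJ)/def2-SVP in the gas phase that comes to 36.4 kcal/mol.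

What do other levels make of the same geometries? The barrier in electronic energy above the separated molecules in the gas phase, always with the saddle point and the minima on both sides as optimised at B3LYP-D3(BJ)/def2-SVP, comes to 21.6 kcal/mol at B3LYP-D3(BJ)/def2-SVP, 18.9 kcal/mol at B3LYP-D3(BJ)/6-31G(d), 22.7 kcal/mol at M06-2X/6-31G(d), 21.5 kcal/mol at PBE0-D3(BJ)/def2-TZVP and 24.5 kcal/mol at ωB97M-V/def2-TZVP. Set against the level of the geometries, in electronic energy in the gas phase, the change from B3LYP-D3(BJ)/def2-SVP to B3LYP-D3(BJ)/6-31G(d)//B3LYP-D3(BJ)/def2-SVP lowers the barrier, counted from the separated molecules, by 2.7 kcal/mol. A second comparison follows: in electronic energy in the gas phase, the change from B3LYP-D3(BJ)/def2-SVP to M06-2X/6-31G(d)//B3LYP-D3(BJ)/def2-SVP raises the barrier, counted from the separated molecules, by 1.1 kcal/mol. A third remains: in electronic energy in the gas phase, the change from B3LYP-D3(BJ)/def2-SVP to PBE0-D3(BJ)/def2-TZVP//B3LYP-D3(BJ)/def2-SVP moves the barrier, counted from the separated molecules, by 0.1 kcal/mol, which counts as about the same.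

And a continuum around the molecules? Going from the gas phase to a conductor-like polarizable continuum model of acetonitrile at B3LYP-D3(BJ)/def2-SVP, in electronic energy, moves the barrier, counted from the separated molecules, by 0.3 kcal/mol, which counts as about the same, and going from the gas phase to the SMD (solvation model based on density) continuum model of acetonitrile at B3LYP-D3(BJ)/def2-SVP, in electronic energy, moves the barrier, counted from the separated molecules, by 0.8 kcal/mol, which counts as about the same. Going from the gas phase to a conductor-like polarizable continuum model of toluene at B3LYP-D3(BJ)/def2-SVP, in electronic energy, moves the barrier, counted from the separated molecules, by 0.2 kcal/mol, which counts as about the same, and going from the gas phase to the SMD (solvation model based on density) continuum model of toluene at B3LYP-D3(BJ)/def2-SVP, in electronic energy, moves the barrier, counted from the separated molecules, by 0.3 kcal/mol, which counts as about the same.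

Where does the step lead? The step has a -18.5 kcal/mol reaction energy in electronic energy between the separate, relaxed molecules of the two sides at ωB97M-V/def2-TZVP//B3LYP-D3(BJ)/def2-SVP in the gas phase. The blind forecast of -30.0 kcal/mol for the reaction energy in electronic energy between the separate, relaxed molecules of the two sides at ωB97M-V/def2-TZVP//B3LYP-D3(BJ)/def2-SVP in the gas phase lies 11.5 kcal/mol under the calculated value. The path shows a -14.2 kcal/mol reaction energy in electronic energy between the minima at the two ends of the path at ωB97M-V/def2-TZVP//B3LYP-D3(BJ)/def2-SVP in the gas phase. The same path has a -5.5 kcal/mol reaction energy in electronic energy between the minima at the two ends of the path at B3LYP-D3(BJ)/def2-SVP in the gas phase.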